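What has to happen to the bonds when this molecule comes apart: `C/C(c1ccncc1)=[C:3]1\[CH2:9][C:6](=O)[O:7]1>>CC(c1ccncc1)=[C:3]=[O:7].O=[C:6]=[CH2:9]`?

As drawn, from left to right, this step is a [2+2] cycloreversion of a 4-alkylidene beta-lactone to two ketenes.

Two bonds have to break, C9-C3 and C6-O7. They share no atom: they are opposite edges of the ring. The two remaining edges stay in place, and each gains a bond order: C9-C6 rises to a double bond, and O7-C3 rises to a double bond. No connection appears between atoms that were unconnected in the reactant.

Now look at the reactant, `C/C(=[C:3]1\[CH2:9][C:6](=O)[O:7]1)c1ccncc1`. It holds a four-membered ring of three carbons and one oxygen. Going round that ring, the atoms run C3, C9, C6, O7 and back to C3. C3 bears a double bond outside the ring, to a carbon that carries a methyl group and a pyridine ring. The pyridine is joined through the ring carbon opposite its nitrogen. C9 is a methylene carbon with two hydrogens. C6 is the carbonyl carbon of the ester group and bears its own doubly bonded oxygen outside the ring. O7 is the ring oxygen of that ester, bonded to C6 and to C3. The methyl group and the pyridine ring have no bond on the list of changes.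

The four-membered ring is gone in the products, and two open chains stand in its place. In `CC(=[C:3]=[O:7])c1ccncc1`, C3 has a double bond on each side, one to O7 and one to the carbon with the methyl group and the pyridine ring. In `[CH2:9]=[C:6]=O`, C6 has a double bond on each side, one to its old carbonyl oxygen and one to C9, a methylene end.

Counted from the reactant at its lowest located minimum; in this class one molecule passes through the saddle point; all at B3LYP-D3(BJ)/def2-SVP in the gas phase, the geometries and harmonic frequencies too. The energy that vibrations keep at absolute zero, the zero-point energy, differs between starting point and saddle point: that difference is added. 46.5 kcal/mol in electronic energy, 43.8 kcal/mol with zero-point energy: a correction of -2.7 kcal/mol. 55 reactions counted for the class: a median correction of -2.8 kcal/mol, four in five between -3.1 kcal/mol and -2.6 kcal/mol. Taking 2.8 kcal/mol off the electronic barrier of each of these reactions gave the one with zero-point energy to within 0.3 kcal/mol in at least four cases in five: the margin to keep. For this reaction the median correction gives 43.7 kcal/mol, the computed barrier 43.8 kcal/mol: a gap of 0.1 kcal/mol, inside the margin.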